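Start with what does not move. On both sides of the step, copper keeps its two phosphorus atoms, and together with the carbons of the benzene ring between them they close a chelate ring that comes through untouched. The organic tail also stays as it is: a stereocentre carrying one aryl ring with a meta methoxy group, plus an arm that ends in a ketone on a second aryl ring, this one with a para methoxy group. Here is the step: `[CuH:4]<-1<-2(<-[CH2:3]=[CH:2]2[C@H](c2cc(ccc2)OC)CC(c2ccc(cc2)OC)=O)<-[P](C)(C)c2ccccc2[P]1(C)C>>[Cu:4]<-1([CH2:3][CH2:2][C@@H](CC(c2ccc(cc2)OC)=O)c2cc(ccc2)OC)<-[P](c2ccccc2[P]1(C)C)(C)C`. Arrows in the drawing mark ligand atoms that lend electrons to the metal, and arrows from neighbouring carbons stand for one side-on hold. Reading the left side, C3 is the end carbon of the alkene, with two hydrogens of its own, and C2 is the inner carbon, bonded to the stereocentre. The ligands on Cu4 at the start include bis(dimethylphosphino)benzene, and the metal also carries the hydride H4 and the alkene C2-C3. In kind, the step is an insertion of an alkene into a copper-hydrogen bond that leaves copper on the end carbon. As drawn, C2-H4 forms, and Cu4-H4 and Cu4-C2 break. On the right side, C2 has become a methylene group, and Cu4 is bonded to C3 alone, with the whole chain now an alkyl group on copper.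

The drawing leaves two questions open. Which alkene carbon was meant to take the metal, and was that choice free? The drawing fixed the direction of addition, the calculation did not choose it, and the direction that puts Cu4 on C2 is not part of this account. Does the ketone get attacked by the hydride before the alkene does? Whether the hydride would take another group of the molecule first was not examined.

Now for the numbers, and where they come from. The neural network potential OrbMol v2 produced both energies and geometries; the potential was trained to reproduce ωB97M-V/def2-TZVPD, and a small network, taught at that level on copper hydride insertions that leave copper on the inner carbon and on like steps at other metals, but on none that leave copper on the end carbon, corrected both geometries and energies. All three points were calculated as singlets.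

As H4 passes from Cu4 to C2, what do the lengths around the metal do? Cu4-H4 is 1.59 Å in the starting form and 1.62 Å at the top of the barrier. Cu4-C2 passes from 2.17 Å in the starting form to 2.11 Å at the top of the barrier. C2-C3 passes from 1.36 Å in the starting form to 1.42 Å at the top of the barrier. C2-H4 measures 1.62 Å at the top of the barrier. Bond lengths at the end are not given, as too few were checked.

How far up is the top, and where does the step land? Values are gas-phase electronic energy, counted from the first minimum. The step climbs an activation barrier of 12.4 kcal/mol. The barrier is that of a single starting conformer. The step ends 14.0 kcal/mol below its start, and the final form has an activation barrier of 26.4 kcal/mol for the way back. Electronic energies include no zero-point energy, while a hydrogen moves in this step. Just this one step of the cycle was computed.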